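`Cl[C:11]1=[CH:6][CH:8]=[CH:9][CH2:13][CH2:5]1.[CH:7]#[CH:10]`

H13-C7 and H5-C10 have to form, and H13-C13 and C5-H5 have to break: `Cl[C:11]1=[CH:6][CH:8]=[CH:9][CH2:13][CH2:5]1.[CH:7]#[CH:10]>>Cl[c:11]1[cH:6][cH:8][cH:9][cH:13][cH:5]1.[CH2:7]=[CH2:10]`. As drawn, from left to right, this step is a transfer of two hydrogens from a cyclohexadiene to an alkyne, drawn as one step.

What are the two molecules? The cyclohexadiene `ClC1=CC=CCC1` is a ring of six carbons bearing a chlorine, and `[CH:7]#[CH:10]` is ethyne, with C7 and C10 joined by a triple bond and one hydrogen on each.

What sits at the reacting atoms? C13 and C5 are neighbouring methylene carbons of the ring, the two that carry no double bond. C13 holds H13 and C5 holds H5. Chlorine stands on C11, the ring neighbour of C5. C11-C6 and C8-C9 are the drawn double bonds, and C9 is the ring neighbour of C13.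

What is new on the product side? A benzene ring, in which C13-C5 gains double-bond character and C13 and C5 each bear one hydrogen, and ethene, in which C7-C10 drops to a double bond, with the former H13 on C7 and the former H5 on C10.

Both barriers are electronic energies in the gas phase, counted from the separated molecules, on geometries from B3LYP-D3(BJ)/def2-SVP. +3.8 kcal/mol: by so much this step's barrier moves from B3LYP-D3(BJ)/def2-SVP, 22.3 kcal/mol, to B3LYP-D3(BJ)/def2-TZVP, 26.1 kcal/mol. In its class 46 steps are computed alike, median move +3.8 kcal/mol; the middle eight tenths reach from +3.4 kcal/mol to +4.2 kcal/mol: this step lies inside that span. For a next step of this class computed alike: add the class's median to the barrier at B3LYP-D3(BJ)/def2-SVP and allow for 0.4 kcal/mol: in eight of ten or more of these steps the sum lay that near the barrier at B3LYP-D3(BJ)/def2-TZVP. Before anything is added, this step's two barriers stand 3.8 kcal/mol apart; adding the median gives 26.1 kcal/mol and leaves 0.0 kcal/mol: within the allowance. This step is one of the 46 steps counted. On the same geometries the more reliable ωB97M-V/def2-TZVP gives this step a barrier of 33.2 kcal/mol.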